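`Clc1cccc([C@@H:6]([C:7]#[CH:8])[O:1][CH:4]=[CH2:9])c1`

Bonds to make and break, that is where I begin. C9-C8 forms. O1-C6 breaks. Those are the two changes of connectivity, and I hold on to them.

Now the starting structure, `Clc1cccc([C@@H:6]([C:7]#[CH:8])[O:1][CH:4]=[CH2:9])c1`. C6 carries the chlorophenyl ring, the alkyne carbon C7 and the ether oxygen O1. O1 goes on to C4, and C4 is double-bonded to the terminal methylene C9. On the other arm C7 is triple-bonded to C8, which bears one hydrogen.

The product is `Clc1cccc([CH:6]=[C:7]=[CH:8][CH2:9][CH:4]=[O:1])c1`. I check the remaining bonds against it. C4-O1 rises to a double bond, so an aldehyde appears. C9-C4 drops to a single bond. C6-C7 rises to a double bond. C7-C8 drops to a double bond. C7 then sits in the middle of an allene, and C9 is a saturated carbon between C8 and the aldehyde carbon.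

I count the reacting atoms: O1, C4, C9, C8, C7, C6. The reacting atoms form a ring of six atoms at the transition state.

My questions. Where on the path does the transition state lie? Which of the two bonds has come further there? How high is the climb? Does the path hold an intermediate?

I fix the conventions and move on. For energies, what follows is electronic energy at B3LYP-D3(BJ)/def2-SVP in the gas phase wherever nothing else is named, with each barrier counted from the minimum at the reactant end of the path. For bonding, by bond order is meant the Wiberg bond order in the IAO basis.

I go to the reactant end and look at the gap between the two carbon termini and at the ether bond on C6. 4% into the stretch of the path in which the bonds change, the electronic energy at B3LYP-D3(BJ)/def2-SVP in the gas phase stands at 12.5 kcal/mol above the minimum at the reactant end of the path; C9-C8 is 2.78 Å long (bond order 0.03), O1-C6 is 1.48 Å long (0.86).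

Next I look for the top of the profile. In the calculation the transition state comes at 39% of the stretch of the path in which the bonds change. At that place O1-C6 is further along than C9-C8 at the transition state. As for its position, judged by how far the bond changes have come, the transition state is early.

I want each bond's own midpoint as well. For the breaking bond, O1-C6 is half changed at 38% of the stretch of the path in which the bonds change. For the forming bond, C9-C8 is half changed at 59% of that stretch.

Now I step past the top and look at the same two distances again, carbon to carbon and oxygen to carbon. 49% into the stretch of the path in which the bonds change, the electronic energy at B3LYP-D3(BJ)/def2-SVP in the gas phase stands at 21.9 kcal/mol above the minimum at the reactant end of the path; C9-C8 is 2.31 Å long (bond order 0.35), O1-C6 is 1.99 Å long (0.32).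

Is there a stop on the way? The computed profile settles that: the path runs in one stage.

That leaves the height. The path's own top corresponds to a barrier in electronic energy above the minimum at the reactant end of the path at B3LYP-D3(BJ)/def2-SVP in the gas phase that comes to 23.0 kcal/mol. A single-point energy on the same geometries yields a barrier in electronic energy above the minimum at the reactant end of the path at ωB97M-V/def2-TZVP//B3LYP-D3(BJ)/def2-SVP in the gas phase that comes to 29.5 kcal/mol.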